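Question: for the step `[C@@H]1(n2c(cc([c:2]c2)OC[CH:3]=[CH2:6])=O)c2cc(ccc2OC([C@H]1O)(C)C)C#N>>c1c(C#N)ccc2c1[C@H]([C@H](O)C(C)(C)O2)n1c[c:2]2[C@H:3](COc2cc1=O)[CH2:6]`, which bonds change, what do they measure at the saddle point, and how high is the barrier?

Answer: C3-C2 has to form, and it is the new bond as drawn. C6-C3, a double bond in the reactant, becomes a single bond. The reaction is a five-membered ring closure by an aryl radical onto an allyl group.

Now the groups around these atoms. C2 is a ring carbon that bears no hydrogen and carries the unpaired electron as drawn. One of its ring neighbours bears the oxygen of the allyl group. That oxygen is joined to a methylene group, which is joined to C3, and C6 is the terminal methylene carbon. In the product, C6 carries the unpaired electron as drawn and hangs on C3 outside the new ring. The bicyclic group with the cyano group, the hydroxyl group and the two methyl groups sits on the ring nitrogen, which is bonded to neither C2 nor C3.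

What does the double bond measure before anything has changed? The computation finds C6-C3 measuring 1.32 Å in the path's first minimum.

What do the two bonds measure at the saddle point? The optimised structure has a C3-C2 length of 2.40 Å in the transition state and C6-C3 at 1.34 Å at the saddle point.

And in the product? Here the structure has C3-C2 of length 1.51 Å at the path's product end and C6-C3 at 1.48 Å at the product end of the path.

Now the energies: how high does the barrier lie, and where does the step finish? The energies and coordinates are those of OrbMol v2, a neural network potential. For the numbers below, the scale is gas-phase electronic energy, from the reactant-side minimum. The step has a barrier of 1.4 kcal/mol. It finishes with a reaction energy that comes to -38.0 kcal/mol between the path's two minima. The path was traced from a single starting conformer. The potential approximates ωB97M-V in def2-TZVPD.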